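`CO[C:6]1=[N:7][C@@H:5](c2ccoc2)[CH2:1]1`

The bonds at stake are C1-C5, C1-C6, N7-C5 and C6-N7, in the reaction `CO[C:6]1=[N:7][C@@H:5](c2ccoc2)[CH2:1]1>>CO[C:6](/[N:7]=[CH:5]/c1ccoc1)=[CH2:1]`. As drawn, from left to right, this step is a four-electron ring opening of a 1-azetine.

What is the reactant? It is a four-membered ring of C1, C5, N7 and C6, with a double bond between C6 and N7. C6 bears a methoxy group through its oxygen and carries no hydrogen. C5 is a stereocentre: it holds one hydrogen and a furan ring, joined through the carbon next but one to the ring oxygen. C1 is a methylene carbon between C5 and C6. N7 bears neither hydrogen nor substituent.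

Which bond is lost? C1-C5 breaks, and the four-membered ring opens between the methylene carbon and the carbon that holds the furan ring. One bond breaks here, and no bond forms between atoms that were apart in the reactant. The furan ring and the methoxy group keep all their bonds.

What is new in the product? C1-C6 rises to a double bond, which turns C1 into a terminal methylene group. N7-C5 rises to a double bond, and C5 now bears its hydrogen and the furan ring as a stereocentre no longer. C6-N7 drops to a single bond, which leaves C6 with the methoxy group, the double bond to C1 and the single bond to N7. The new double bond N7-C5 is drawn with C6 and the furan ring trans across it.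

Gas phase, electronic energies, barriers from the reactant at its lowest located minimum; the geometries come from B3LYP-D3(BJ)/def2-SVP. This step's barrier is 28.7 kcal/mol at B3LYP-D3(BJ)/def2-SVP and 27.6 kcal/mol at B3LYP-D3(BJ)/def2-TZVP: it moves by -1.1 kcal/mol. The 328 steps of its class computed alike show -1.3 kcal/mol in the median for that change, eight of ten between -1.7 kcal/mol and -0.7 kcal/mol: this step lies inside that span. The barrier at B3LYP-D3(BJ)/def2-SVP with the class's median added came within 0.6 kcal/mol of the barrier at B3LYP-D3(BJ)/def2-TZVP in eight of ten or more of these steps: allow for as much on a next step of the class. This step's own sum, 27.4 kcal/mol, misses its barrier at B3LYP-D3(BJ)/def2-TZVP by 0.2 kcal/mol: within the allowance.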